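`C/[CH:5]=[CH:7]/N.C[C:3](C)=[NH:6]`

How far apart do two barriers of one saddle point lie, and what margin do I keep on a further step of this sort?

Start with the atoms in which the bonds change: C3, C5, C7 and N6 form a ring of four atoms at the saddle point. The reaction as drawn is `C/[CH:5]=[CH:7]/N.C[C:3](C)=[NH:6]>>C[C:3]1(C)[NH:6][CH:7](N)[CH:5]1C`. The steps of one class all share one pattern of changing bonds between the same elements; in this step a carbon-carbon bond forms, a carbon-nitrogen bond forms, a carbon-carbon double bond becomes a single bond and a carbon-nitrogen double bond becomes a single bond; the members are steps that start from two molecules, taken from a public data set and computed anew. In the steps of one class the same bonds change and the same ones share an atom; the members have at most 10 non-hydrogen atoms.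

The molecule on the left is a chain of three carbons with an amino group at one end. Its double bond joins C5 and C7 and is drawn trans. C5 carries a methyl group and one hydrogen, and C7 carries the amino group and one hydrogen. The partner is the imine of acetone: C3 carries two methyl groups and is double-bonded to N6, and N6 carries one hydrogen. Two bonds form between the molecules. C3-C5 forms between the imine carbon and the carbon with the methyl group, and N6-C7 forms between the imine nitrogen and the carbon with the amino group. C7-C5 drops to a single bond, and C3-N6 drops to a single bond. The product is a saturated ring of three carbons and one nitrogen, an azetidine, in which C3 bears two methyl groups, C5 a methyl group and a hydrogen, C7 the amino group and a hydrogen, and N6 a hydrogen.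

In this class two molecules meet at the saddle point; its barriers here are measured from the separated molecules, at B3LYP-D3(BJ)/def2-SVP, on that level's own geometries and harmonic frequencies, each gas ideal at 1 atm, 298.15 K. Three terms lead from the electronic barrier to the free energy of activation: zero-point energy, thermal enthalpy, and minus the temperature times the entropy, each as a change. In free energy the barrier of this step reads 64.2 kcal/mol, in electronic energy 50.2 kcal/mol: they differ by the correction, +14.0 kcal/mol. The entropy term alone comes to +14.1 kcal/mol: at the saddle point two molecules move as one unit, and free motion has turned into vibration. Counted over 82 of the class's steps, the correction has a median of +13.4 kcal/mol; the middle four fifths reach from +12.1 kcal/mol to +14.4 kcal/mol; the step told here lies inside that range. On a further step of the class add 13.4 kcal/mol to the electronic barrier and keep a margin of 1.3 kcal/mol: that held in at least four of five counted steps. The rule's answer for this step is 63.6 kcal/mol, the calculated barrier 64.2 kcal/mol; they part by 0.6 kcal/mol: inside the margin.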